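What happens to the bonds when these two molecules meet, and how large is the barrier?

Two bonds have to be made in `FC(F)[C:5]#[N+:3][S-:7].FC(F)(F)Oc1ccc([C:1]#[N:6])cc1>>FC(F)[c:5]1[n:3][s:7][c:1](-c2ccc(OC(F)(F)F)cc2)[n:6]1`: C5-N6 and S7-C1. No drawn bond breaks outright; C5-N3 and N6-C1 stay between the same atoms, and each goes down in order from the triple bond drawn in the reactants. The step drawn here, read from left to right, is a 1,3-dipolar cycloaddition of a nitrile sulfide to a nitrile.

Take the left-hand molecule, the nitrile sulfide. It is a chain of three heavy atoms, with C5, N3 and S7 in a row. C5 carries a difluoromethyl group, a carbon bearing two fluorines and one hydrogen, and it is triple-bonded to N3. N3 carries the formal positive charge, and S7, at the end of the chain, carries the formal negative charge. The two ends of this chain, C5 and S7, are the atoms that take up the new bonds.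

The other molecule is an aryl nitrile. Its cyano group is C1 triple-bonded to N6. C1 stands on a benzene ring, and the ring carries a trifluoromethoxy group at the position opposite, an oxygen joined to a carbon with three fluorines. The pairing is crossed: the carbon end of the chain, C5, meets the nitrogen N6, and the sulfur end, S7, meets the carbon C1.

What is new in the product is a five-membered ring of C5, N3, S7, C1 and N6, closed by the two new bonds. The formal charges on N3 and S7 are gone, and the ring carbons C5 and C1 bear the difluoromethyl group and the aryl ring.

Both barriers count from the separated molecules, at B3LYP-D3(BJ)/def2-SVP in the gas phase, with geometries and harmonic frequencies of that level; in this class two molecules meet at the saddle point. Vibrations keep half a quantum each even at absolute zero: the zero-point energy; its change on the way to the saddle point goes into the barrier. A correction of +0.7 kcal/mol leads from 2.1 kcal/mol in electronic energy to 2.8 kcal/mol with zero-point energy. Over 30 counted reactions of the class: a median of +0.9 kcal/mol, +0.6 kcal/mol to +1.3 kcal/mol for four in five. Adding 0.9 kcal/mol to the electronic barrier of each of these reactions gave the one with zero-point energy to within 0.4 kcal/mol in at least four cases in five: the margin to keep. Here: 3.0 kcal/mol by the sum, 2.8 kcal/mol by the calculation: 0.2 kcal/mol apart, inside the margin.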